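`Br[C:2]#[N+:6][O-:1].O=C1C=C(Br)C(=O)[CH:8]=[CH:3]1`
`Br[C:2]#[N+:6][O-:1].O=C1C=CC(=O)[CH:10]=[C:5]1Br`

Start with what sits on the reacting atoms. Bromonitrile oxide, `[O-:1][N+:6]#[C:2]Br`, has a bromine right on its carbon, C2, with the nitrogen N6 next to it and the oxygen O1 at the far end. The partner is a bromobenzoquinone, `O=C1C=CC(=O)C(Br)=C1`, a six-membered ring with two carbonyl groups and two carbon-carbon double bonds. One of these double bonds, C3-C8, has a hydrogen on each carbon. The other, C5-C10, has the ring bromine on C5 and a hydrogen on C10. Each of these four carbons stands next to a carbonyl carbon.

Four paths come from two choices: which double bond reacts, and which way round the nitrile oxide lies across it. On path 2, C2-C8 and O1-C3 form, giving `O=C1C(Br)=CC(=O)[C@H:3]2[O:1][N:6]=[C:2](Br)[C@@H:8]12`. Path 3 goes to the brominated double bond: C2-C5 and O1-C10 form, giving `O=C1C=CC(=O)[C@:5]2(Br)[C:2](Br)=[N:6][O:1][C@H:10]12`. Path 1 returns to the bare double bond with the nitrile oxide the other way round: C2-C3 and O1-C8 form, giving `O=C1C=C(Br)C(=O)[C@H:8]2[O:1][N:6]=[C:2](Br)[C@@H:3]12`. Path 4 does the same on the brominated double bond: C2-C10 and O1-C5 form, giving `O=C1C=CC(=O)[C@]2(Br)ON=C(Br)[C@H]12`. On every path two bonds form, and the reacting atoms make a ring of five atoms at the transition state.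

From these structures the forecaster reasoned that the choice of double bond would matter most. It thought that a new bond at C5 would create a quaternary carbon bearing bromine, with a second bromine close by on C2. It judged that both paths on C5-C10 would lie above both paths on C3-C8. On the bare double bond the forecaster reasoned that the carbonyl next to the bromine-bearing carbon would be the more electron-poor. It mistook C2 for the nucleophilic end, which in a nitrile oxide is the oxygen, and so expected that C2 would seek C3, the carbon beta to that carbonyl. That reasoning would put path 1 below path 2. On the brominated double bond the forecaster expected that path 4 would lie below path 3, because the small O1 would close onto C5 and C2 would bond to the hydrogen-bearing C10. It reasoned that path 3 would be the highest of the four because it would join C2 and C5, two carbons that each carry bromine.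

Unless something else is named, an energy here is an electronic energy at ωB97M-V/def2-TZVP on geometries from B3LYP-D3(BJ)/def2-SVP in the gas phase, and a barrier is counted from the separated molecules. The blind forecast that the barriers would rise in the order path 1, path 2, path 4 and path 3 holds as far as the calculation tells them apart: in rising order of the barrier in electronic energy above the separated molecules at ωB97M-V/def2-TZVP//B3LYP-D3(BJ)/def2-SVP in the gas phase: path 2, 7.0 kcal/mol, and path 1, 7.1 kcal/mol, and path 4, 7.9 kcal/mol, about the same; path 3, 9.3 kcal/mol.

For the two paths on C3-C8, the barrier in electronic energy above the separated molecules at ωB97M-V/def2-TZVP//B3LYP-D3(BJ)/def2-SVP in the gas phase of path 2 and that of path 1 lie 0.1 kcal/mol apart, which counts as about the same. Path 2 and path 1 lie too close to name a winner. Setting path 4 beside path 2, the barrier in electronic energy above the separated molecules at ωB97M-V/def2-TZVP//B3LYP-D3(BJ)/def2-SVP in the gas phase of path 2 and that of path 4 lie 0.9 kcal/mol apart, which counts as about the same. With path 3 in the same comparison, the barrier in electronic energy above the separated molecules at ωB97M-V/def2-TZVP//B3LYP-D3(BJ)/def2-SVP in the gas phase of path 2 lies 2.3 kcal/mol below that of path 3.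

What do the four transition states look like? The bond orders are of Wiberg's kind, in the IAO basis and the charges are IAO charges, at B3LYP-D3(BJ)/def2-SVP. The transition state is early in all four paths. Now the new bonds, path by path. On average the two forming bonds stand at 26% of their change in bond order at the transition state of path 2, and the same structure has a synchronicity of 0.91 at the transition state of path 2. On average the two forming bonds stand at 28% of their change in bond order at the transition state of path 3, alongside a synchronicity of 0.95 at the transition state of path 3. On average the two forming bonds stand at 26% of their change in bond order at the transition state of path 1, together with a synchronicity of 0.88 at the transition state of path 1. On average the two forming bonds stand at 25% of their change in bond order at the transition state of path 4, and here the calculation has a synchronicity of 0.73 at the transition state of path 4.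

Next come the charges on the two carbons of each reacting double bond. The optimised structure has a charge of -0.19 e on C8 at the transition state of path 2 and a charge of -0.13 e on C3. On the brominated double bond, the calculation places a charge of -0.12 e on C5 at the transition state of path 3 and a charge of -0.13 e on C10. Back on the bare double bond, the atoms carry a charge of -0.18 e on C3 at the transition state of path 1 and a charge of -0.14 e on C8. The last pair of carbons has a charge of -0.19 e on C10 at the transition state of path 4 and a charge of -0.08 e on C5.

That leaves the four fused products, each with its five-membered ring closed. On the product side, in rising order of the reaction energy in electronic energy between the separate, relaxed molecules of the two sides at ωB97M-V/def2-TZVP//B3LYP-D3(BJ)/def2-SVP in the gas phase: path 4, -48.4 kcal/mol; path 1, -47.3 kcal/mol, and path 2, -47.1 kcal/mol, about the same; path 3, -44.5 kcal/mol.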